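How far does the barrier of this ring closure differ from one level of theory to another?

Let us begin with the drawing, because the structures tell us what has to happen: `Br[C:3]([CH:9]=[CH2:6])=[CH2:5].C/[N:7]=[CH:1]/C1CC1>>C[N:7]1[CH2:6][CH:9]=[C:3](Br)[CH2:5][C@@H:1]1C1CC1`. In the diene `[CH2:6]=[CH:9][C:3](=[CH2:5])Br`, a bromine atom sits on the inner carbon C3, which also carries the methylene end C5. The other inner carbon, C9, bears only hydrogen and is joined to the methylene end C6. In the heterodienophile `C/[N:7]=[CH:1]/C1CC1`, a methyl group sits on N7 and a cyclopropyl group sits on C1, and these two reacting atoms are joined by a double bond.

The step drawn here, read from left to right, is a hetero-Diels-Alder reaction of a diene with a heterodienophile.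

Now follow the electrons' bookkeeping in the drawing. Two bonds form: C5-C1 joins the methylene end to the cyclopropyl-bearing carbon, and C6-N7 joins the other methylene end to the nitrogen. C3-C9 rises to a double bond, while C5-C3, C9-C6 and C1-N7 each drop to a single bond. The product `C[N:7]1[CH2:6][CH:9]=[C:3](Br)[CH2:5][C@@H:1]1C1CC1` holds a six-membered ring of N7, C6, C9, C3, C5 and C1, with the bromine on C3, the cyclopropyl group on C1 and the methyl group on N7.

The saddle point and the minima on both sides were optimised at B3LYP-D3(BJ)/def2-SVP. The reacting atoms at the saddle point form a ring of six atoms, and its shape is exo, with cyclopropyl as the reference group. The levels B3LYP/6-31G(d) and B3LYP-D3(BJ)/def2-TZVP are single points on those geometries.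

That leaves two open questions. What does each change of level do to the barrier? And how high is the barrier at each level?

Energies are given in electronic energy at B3LYP-D3(BJ)/def2-SVP in the gas phase and a barrier is counted from the separated molecules, unless something else is named.

Take the single points one at a time. In electronic energy in the gas phase, the change from B3LYP-D3(BJ)/def2-SVP to B3LYP/6-31G(d)//B3LYP-D3(BJ)/def2-SVP raises the barrier, counted from the separated molecules, by 10.0 kcal/mol. Turning to the remaining single point, in electronic energy in the gas phase, the change from B3LYP-D3(BJ)/def2-SVP to B3LYP-D3(BJ)/def2-TZVP//B3LYP-D3(BJ)/def2-SVP raises the barrier, counted from the separated molecules, by 4.0 kcal/mol.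

With those shifts in hand, here are the barriers themselves: the barrier in electronic energy above the separated molecules in the gas phase, always with the saddle point and the minima on both sides as optimised at B3LYP-D3(BJ)/def2-SVP, comes to 16.4 kcal/mol at B3LYP-D3(BJ)/def2-SVP, 26.4 kcal/mol at B3LYP/6-31G(d) and 20.4 kcal/mol at B3LYP-D3(BJ)/def2-TZVP.

The other end of the path raises the same question of level, this time for the product side. Starting with the level of the optimisation, the calculation arrives at a reaction energy that comes to -33.9 kcal/mol between the separate, relaxed molecules of the two sides, in electronic energy at B3LYP-D3(BJ)/def2-SVP in the gas phase. Next comes a reaction energy that comes to -24.1 kcal/mol between the separate, relaxed molecules of the two sides, in electronic energy at B3LYP/6-31G(d)//B3LYP-D3(BJ)/def2-SVP in the gas phase. The last single point yields a reaction energy that comes to -26.0 kcal/mol between the separate, relaxed molecules of the two sides, in electronic energy at B3LYP-D3(BJ)/def2-TZVP//B3LYP-D3(BJ)/def2-SVP in the gas phase. Outside that comparison, ωB97M-V/def2-TZVP, which benchmarks usually find more accurate, gives this step a barrier of 22.4 kcal/mol and a reaction energy of -34.5 kcal/mol on the same geometries.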